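I start at the reactant end, with the structures alone. The reaction as drawn is `FC(F)(F)[C:2]#[C:1][CH2:6][B:8]1OCCO1.COC[CH:9]=[O:3]>>COC[C@H:9]([C:2](C(F)(F)F)=[C:1]=[CH2:6])[O:3][B:8]1OCCO1`.

I read the left side. One molecule holds a ring of five atoms: B8, two oxygens and two carbons. B8 also carries the methylene carbon C6. C6 is joined to C1, and C1 is triple-bonded to C2. C2 carries the trifluoromethyl group. The other molecule is an aldehyde: C9 is double-bonded to O3 and carries a hydrogen and a methoxymethyl group.

Now the right side. C9 carries a hydrogen, the methoxymethyl group, O3 and C2. O3 holds B8, and B8 keeps both ring oxygens. C2, C1 and C6 stand in a chain joined by two double bonds, and C6 is a methylene end. As drawn, from left to right, this step is a propargylboration of an aldehyde, in which the far end of the triple bond takes the carbonyl carbon over a ring of six.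

I count the changes and commit to the list. Two bonds form: C2-C9 and B8-O3. One breaks: C6-B8. C1-C6 rises to a double bond. O3-C9 drops to a single bond. C2-C1 is triple on the left and double on the right.

For the numbers I turn to the calculation. Unless something else is named, an energy here is an electronic energy at B3LYP-D3(BJ)/def2-SVP in the gas phase and a barrier is counted from the complex of the two partners. Bond orders are Wiberg bond orders in the IAO basis.

The bonds I watch are C2-C9, B8-O3 and C6-B8. 1% into the stretch of the path in which the bonds change, the electronic energy at B3LYP-D3(BJ)/def2-SVP in the gas phase stands at 4.1 kcal/mol above the complex of the two partners; C2-C9 is 3.02 Å long (bond order 0.01), B8-O3 is 2.17 Å long (0.18), C6-B8 is 1.60 Å long (0.90).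

Now the climb. How high is its top? Here the calculation gives a barrier of 11.1 kcal/mol at B3LYP-D3(BJ)/def2-SVP in the gas phase, in electronic energy, above the complex of the two partners. Beside it stands a barrier of 13.9 kcal/mol at ωB97M-V/def2-TZVP//B3LYP-D3(BJ)/def2-SVP in the gas phase, in electronic energy, above the complex of the two partners.

I take the position next. Where does the transition state lie? The transition state comes at 61% of the stretch of the path in which the bonds change. Judged by how far the bond changes have come at the transition state, 40% on average (under 40% early, over 60% late), the transition state is central; the per cent of the stretch says where it lies on the way, which is another measure.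

I want the sequence of the three drawn changes. Do the bonds change together or one after the other? Along the path C2-C9 lags behind B8-O3, and along the path C6-B8 lags behind B8-O3.

Now B8-O3 by itself. B8-O3 is half changed at 45% of the stretch of the path in which the bonds change. Then the other two, C2-C9 and C6-B8. C2-C9 is half changed at 71% of that stretch, and C6-B8 is half changed at 71% of that stretch. Along the path C6-B8 and C2-C9 change together. I note the overall shape as well: along the path the bonds change in one stage.

I look once more at C2-C9, B8-O3 and C6-B8. 99% into the stretch of the path in which the bonds change, the electronic energy at B3LYP-D3(BJ)/def2-SVP in the gas phase stands at 20.2 kcal/mol below the complex of the two partners; C2-C9 is 1.59 Å long (bond order 0.91), B8-O3 is 1.37 Å long (1.09), C6-B8 is 2.44 Å long (0.08).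

The path goes on beyond the point at 99% of that stretch: the energy there is still 18.0 kcal/mol above the minimum at the product end of the path. The step carries a -38.2 kcal/mol reaction energy at B3LYP-D3(BJ)/def2-SVP in the gas phase, in electronic energy, between the minima at the two ends of the path.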